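The question is which bonds are made and broken in `C/[N+:2]([O-:1])=[CH:6]/c1cccs1.COC(=O)[C:4]#[C:5]C(F)(F)F>>COC(=O)[C:4]1=[C:5](C(F)(F)F)[C@H:6](c2cccs2)[N:2](C)[O:1]1`, and where the barrier of this step stands within its class. As drawn, from left to right, this step is a 1,3-dipolar cycloaddition of a nitrone to an alkyne. C6-C5 and O1-C4 are the two bonds that have to form. The breaking concerns one bond each of two multiple bonds: C6-N2 drops to a single bond, and the triple bond C5-C4 drops to a double bond. In the nitrone, N2 carries the formal positive charge and a methyl group, and O1, bonded to N2, carries the formal negative charge. C6, the other partner of the double bond to N2, bears one hydrogen and a thiophene ring, joined through the ring carbon next to sulfur. In the alkyne, C4 bears a methyl ester group and C5 bears a trifluoromethyl group. The drawing therefore joins the oxygen end of the nitrone to the ester-bearing carbon and its carbon end to the trifluoromethyl-bearing carbon. The product `COC(=O)[C:4]1=[C:5](C(F)(F)F)[C@H:6](c2cccs2)[N:2](C)[O:1]1` holds a new five-membered ring of O1, N2, C6, C5 and C4, and its formal charges are gone. C4 now bears O1 beside its ester group, C5 bears C6 beside its trifluoromethyl group, and C6 is a stereocentre with hydrogen, the thiophene ring, N2 and C5 around it, drawn as one configuration. Barriers from the complex of the two partners, in electronic energy, in the gas phase, on geometries optimised at B3LYP-D3(BJ)/def2-SVP. Between B3LYP-D3(BJ)/def2-SVP and ωB97M-V/def2-TZVP this step's barrier moves by +0.5 kcal/mol: from 17.4 kcal/mol to 17.9 kcal/mol. In its class the 55 steps computed alike have a median move of +1.8 kcal/mol; eight of ten are found in the span from +0.7 kcal/mol to +3.2 kcal/mol: this step lies under the lower end of that span. The class's median added to the barrier at B3LYP-D3(BJ)/def2-SVP estimates the barrier at ωB97M-V/def2-TZVP for a next step computed alike, 1.4 kcal/mol being the allowance: for eight of ten or more of the counted steps the allowance was enough. On this step itself the barrier at B3LYP-D3(BJ)/def2-SVP lies 0.5 kcal/mol from the one at ωB97M-V/def2-TZVP; the median added brings it to 19.2 kcal/mol, 1.3 kcal/mol away: within the allowance; on this step the median added makes the miss larger, not smaller; the allowance is the longer of the span's two sides from the median, so a step beyond the end nearer the median can still lie within the allowance. This step is one of the 55 steps counted.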